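How high is the barrier for swinging one aryl ring past the other in this molecule? That is the question for today's notes, and the answer has to start from the drawing.

`O=C(O)[C@@H]1CCCN(CCC/C=[CH:5]/[c:6]2ccc[cH:3][c:7]2-[c:4]2[cH:9]cc(F)c[c:10]2[F:8])C1`

Behind both energies and geometries stands OrbMol v2, a neural network potential.

Okay, reading it from the left: a piperidine ring carries a carboxylic acid on the carbon one step along from the ring carbon next to nitrogen. The nitrogen holds a chain of three methylene groups that runs into an alkene, and the far alkene carbon, the one with H5, sits on C6 of a benzene ring. Beside C6 is C7, and C7-C4 joins that ring to a second benzene ring carrying two fluorines. That single bond is the part that moves, while the chain and the acid simply ride along on the first ring.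

The step is a biaryl-type turn through the plane.

Next to the axis, C3 bears a hydrogen, C6 bears an alkene or imine carbon, C9 bears a hydrogen and C10 bears a fluorine. Going through the plane brings C6 past C9 and C3 past C10.

The drawing leaves a lot open, and these are my questions. How far do the rings turn against each other on the way through? Does the C7-C4 bond stretch at the top, and does the angle at C7 open up? Which contacts get tightest on each edge? Do the two end forms sit level with each other?

First, the turn itself. The twist of one ring against the other reads 3° at the transition state, against about 70° in the form it leaves and about 70° in the form it reaches. The dihedral angle C6-C7-C4-C10 is 176° in the transition state.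

Next, the frame around the axis. C7-C4 goes from 1.49 Å in the form it leaves to 1.51 Å in the transition structure and to 1.49 Å in the form it reaches. The angle C6-C7-C4 is 122° in the form it leaves, 124° at the saddle and 120° in the form it reaches.

Now the two edges, where H9 sits on C9, H3 sits on C3 and F8 sits on C10. Where C6 passes C9, the nearest approach is H5···H9 at 1.90 Å. On the edge where C3 faces C10, the closest contact at the saddle point is H3···F8 at 1.95 Å.

The potential was trained to match ωB97M-V/def2-TZVPD.

On to the energies, which answer the opening question.

Values are gas-phase electronic energy, counted from the starting form.

This passage costs a barrier of 12.0 kcal/mol.

The barrier belongs to one starting conformer.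

The end lies at 0.3 kcal/mol against the start, which counts as level.

The passage with C6 facing C10 was not computed.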